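Start with what the drawing itself shows: `COc1ccccc1[C:1]1=[C:5](C(F)(F)F)[CH2:9][C:6](=[O:4])[CH2:7]1>>COc1ccccc1[C:1]([C:5](C(F)(F)F)=[CH2:9])=[CH2:7].[C-:6]#[O+:4]`. The reactant is a five-membered ring ketone. The ring atoms, in order, are C1, C5, C9, C6 and C7, and the ring double bond joins C1 and C5. C1 carries the aryl ring, whose methoxy group stands on the carbon beside the point of attachment. C5 carries the trifluoromethyl group. Each of these two carbons has a methylene neighbour in the ring: C7 stands beside C1, and C9 stands beside C5. Both methylene carbons are bonded to the carbonyl carbon C6, which holds O4. The two sides of the ring differ in their substituents, so C7-C6 and C9-C6 are different bonds. That much needs no calculation.

The step drawn here, read from left to right, is a cheletropic loss of carbon monoxide from a cyclic ketone to a diene.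

What does the step demand of the atoms? C9-C6 and C7-C6 break, and C6 leaves with O4 as `[C-]#[O+]`. C6-O4 rises to a triple bond; C9-C5 rises to a double bond, C1-C7 rises to a double bond, and C5-C1 drops to a single bond, so the four carbons left behind make up the diene `C=C(C(=C)C(F)(F)F)c1ccccc1OC`. No bond of the aryl ring, the methoxy group or the trifluoromethyl group stands among those that change.

The drawing stops there. Four things still have to be known: how many stages the path has, in what sequence the two bonds at C6 give way, where the transition state lies, and what its height is. Any answer taken from the structures alone is a forecast, and a sceptic keeps it at arm's length until a number arrives.

The forecaster reasoned that the step should pass over one transition state with no intermediate on the way. The forecaster expected C7-C6 to lengthen first and C9-C6 to come next, because the aryl group on C1 should help the growing C1-C7 double bond while the trifluoromethyl group on C5 should resist the growing C9-C5 double bond. The forecaster judged that the transition state would stand midway between reactant and product, with both bonds stretched and the diene only partly developed. The forecaster reasoned that two single bonds would break with scant compensation until the diene and the carbon monoxide were well formed, and it expected the conjugating aryl group to temper that cost.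

Before any value can be trusted, its terms have to be fixed. Barriers are counted from the minimum at the reactant end of the path; unless something else is named they are given in electronic energy, in the gas phase, at B3LYP-D3(BJ)/def2-SVP. The bond orders are of Wiberg's kind, in the IAO basis.

How many stages does the path have? The blind forecast that the path would run in one stage holds: the path has a single stage.

The next thing to inspect is the molecule along that path, and the pair of bonds at C6 is what matters there. What do those two bonds look like partway up? 27% into the stretch of the path in which the bonds change, the electronic energy at B3LYP-D3(BJ)/def2-SVP in the gas phase stands at 42.5 kcal/mol above the minimum at the reactant end of the path; C9-C6 is 1.82 Å long (bond order 0.76), C7-C6 is 1.85 Å long (0.73).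

Now the summit has to be pinned down. Where on the path does it lie? The transition state comes at 52% of the stretch of the path in which the bonds change. For its position, the blind forecast that the transition state would be central holds: judged by how far the bond changes have come, the transition state is central.

How high is that summit? In the calculation, the saddle point comes with a barrier of 56.4 kcal/mol in electronic energy above the minimum at the reactant end of the path at B3LYP-D3(BJ)/def2-SVP in the gas phase. Recomputed on the same geometry, it comes with a barrier of 57.5 kcal/mol in electronic energy above the minimum at the reactant end of the path at ωB97M-V/def2-TZVP//B3LYP-D3(BJ)/def2-SVP in the gas phase. The blind forecast of 48.0 kcal/mol for the barrier in electronic energy above the minimum at the reactant end of the path at B3LYP-D3(BJ)/def2-SVP in the gas phase lies 8.4 kcal/mol under the calculated value.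

That leaves the pair at C6, the question a drawing can least answer. Does one bond give way ahead of the other, or do they move as a pair? C9-C6 is half changed at 47% of the stretch of the path in which the bonds change, and C7-C6 is half changed at 46% of that stretch. At the transition state, C7-C6 and C9-C6 are about equally far along. On the sequence, the blind forecast that C7-C6 would change before C9-C6 along the path stays open: the calculation does not settle it.

What remains of both bonds at the far edge of the stretch, past the summit? 99% into the stretch of the path in which the bonds change, the electronic energy at B3LYP-D3(BJ)/def2-SVP in the gas phase stands at 39.8 kcal/mol above the minimum at the reactant end of the path; C9-C6 is 2.66 Å long (bond order 0.05), C7-C6 is 2.68 Å long (0.06). At 99% of that stretch the path is not yet at its end: the energy there lies 9.9 kcal/mol above the minimum at the product end of the path. The calculation gives a reaction energy of 29.9 kcal/mol in electronic energy between the minima at the two ends of the path at B3LYP-D3(BJ)/def2-SVP in the gas phase. On the same geometries the more reliable ωB97M-V/def2-TZVP gives this step a reaction energy of +25.2 kcal/mol.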